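`N#CC[N:3]=[N+:9]=[N-:8].CC(C)(C)[CH:7]=[CH2:6]`

Let us take this cycloaddition slowly, and start with the bookkeeping. Two bonds have to be made: N3-C6 forms and N8-C7 forms. Nothing is broken outright. What else is touched? In the drawn structures C6-C7 drops to a single bond, and the three nitrogen atoms N3, N9 and N8 are redrawn as well, with N3-N9 dropping to a single bond.

Now look at the two molecules. The azide is `N#CC[N:3]=[N+:9]=[N-:8]`. N3 carries the methylene group that leads on to the cyano group, N9 is the middle nitrogen with the formal positive charge, and N8 is the terminal nitrogen with the formal negative charge. The alkene is `CC(C)(C)[CH:7]=[CH2:6]`. C6 is its methylene end, and C7 carries the tert-butyl group. You can read the pairing straight off the labels: the substituted nitrogen goes to the unsubstituted carbon, and the terminal nitrogen goes to the carbon with the tert-butyl group. The product is `CC(C)(C)[C@H:7]1[N:8]=[N:9][N:3](CC#N)[CH2:6]1`, a ring of five atoms in which a nitrogen-nitrogen double bond remains. At the saddle point the reacting atoms N3, N9, N8, C7 and C6 likewise form a ring of five atoms.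

What is open? You have three things to ask. How high is the climb? Where on the path does the transition state lie? And where do the two new bonds stand as you walk from the reactant end to the product end?

You need two conventions for the walk. For the energies, barriers are counted from the complex of the two partners; unless something else is named they are given in electronic energy, in the gas phase, at B3LYP-D3(BJ)/def2-SVP. For the bonds, bond orders are Wiberg bond orders in the IAO basis.

Start at the reactant end and watch the two gaps, nitrogen to carbon, on either side of the ring. In the calculation, 1% into the stretch of the path in which the bonds change, the electronic energy at B3LYP-D3(BJ)/def2-SVP in the gas phase stands at 10.0 kcal/mol above the complex of the two partners; N3-C6 is 2.57 Å long (bond order 0.06), N8-C7 is 2.64 Å long (0.05).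

Where does the top come? On this path the transition state comes at 42% of the stretch of the path in which the bonds change, and judged by how far the bond changes have come, the transition state is early. How high is it? The computed path has a barrier of 17.8 kcal/mol in electronic energy above the complex of the two partners at B3LYP-D3(BJ)/def2-SVP in the gas phase. Single-point energies on the same geometries give a barrier of 22.7 kcal/mol in electronic energy above the complex of the two partners at ωB97M-V/def2-TZVP//B3LYP-D3(BJ)/def2-SVP in the gas phase.

Is there any resting place between the two bond closures? As for the profile, the path has a single stage.

Now step past the top and look at the same two contacts again, lengths and bond orders side by side. Beyond the saddle point, 51% into the stretch of the path in which the bonds change, the electronic energy at B3LYP-D3(BJ)/def2-SVP in the gas phase stands at 16.9 kcal/mol above the complex of the two partners; N3-C6 is 2.09 Å long (bond order 0.43), N8-C7 is 2.09 Å long (0.46).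

One question is left: where does each new bond pass its midpoint? For the bond at the methylene end of the alkene, N3-C6 reaches half of its change at 56% of the stretch of the path in which the bonds change. For the bond at the carbon with the tert-butyl group, N8-C7 reaches half of its change at 54% of that stretch.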